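`CC/[CH:5]=[N+:7](/C)[O-:3].CO[CH:9]=[CH2:4]>>CC[C@H:5]1[N:7](C)[O:3][CH2:4][C@H:9]1OC`

`C/[N+:7]([O-:3])=[CH:5]/C1CC1.CO[CH:9]=[CH2:4]>>CO[C@@H:9]1[C@H:5](C2CC2)[N:7](C)[O:3][CH2:4]1`

Each of the two reactions drawn here, read from left to right, is a 1,3-dipolar cycloaddition of a nitrone to an alkene.

The ethyl member and the cyclopropyl member share the same alkene, methyl vinyl ether, and the same nitrone core. In the alkene, C9 carries the methoxy group and is double-bonded to the terminal methylene carbon C4. In the nitrone, C5 is double-bonded to the positively charged N7, which also carries a methyl group and the negatively charged oxygen O3. In both reactions two bonds form, C5-C9 and O3-C4, and no bond breaks. C5-N7 drops to a single bond, and C9-C4 drops to a single bond. The one group that is changed sits on C5, beside a single hydrogen: an ethyl group in the ethyl member, joined through its methylene carbon, and a cyclopropyl group in the cyclopropyl member, joined through a carbon of its three-membered ring. C5 is an end of the new bond C5-C9, which places the changed group directly on an atom that gains a bond. Each product is an isoxazolidine, a saturated five-membered ring of C5, N7, O3, C4 and C9, with N7 and O3 now formally neutral and each stereocentre at C5 and C9 drawn with a defined configuration.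

No lower barrier is named where the two lie within 1.0 kcal/mol; one set of geometries, from B3LYP-D3(BJ)/def2-SVP, serves both levels; every barrier below is an electronic energy in the gas phase; the zero of both barriers is the separated molecules.

At B3LYP/def2-SVP one finds a barrier of 25.5 kcal/mol for the ethyl member and of 26.7 kcal/mol for the cyclopropyl member, a gap of 1.2 kcal/mol with the ethyl member as the lower.

The barriers at B3LYP-D3(BJ)/def2-SVP are 17.5 kcal/mol for the ethyl member and 17.6 kcal/mol for the cyclopropyl member, a gap of 0.1 kcal/mol: too close to call.

The change from B3LYP/def2-SVP to B3LYP-D3(BJ)/def2-SVP moves the ethyl member's barrier by -8.0 kcal/mol and the cyclopropyl member's by -9.1 kcal/mol; the gap, the cyclopropyl member's barrier less the ethyl member's, goes from +1.2 kcal/mol to +0.1 kcal/mol: a move of 1.1 kcal/mol.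

Over 348 counted pairs, made of 443 reactions of this class, the same change of level moves a barrier by 8.8 kcal/mol in the median and a pair's gap by 0.5 kcal/mol, sizes without sign; eight of ten gaps move by 0.9 kcal/mol or less; 245 of the pairs have a gap that is called at B3LYP/def2-SVP: at B3LYP-D3(BJ)/def2-SVP the order is kept in 228 of these, turned round in none and too close to call in 17; this pair is among those counted.

With a further pair of the class in view, what the gap is at B3LYP/def2-SVP serves as the estimate at B3LYP-D3(BJ)/def2-SVP, and eight of ten stay within 0.9 kcal/mol of that; a barrier by itself moves by 8.8 kcal/mol in the median, at least twice as far as a gap (0.5 kcal/mol); how true either level is lies outside these numbers.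

This pair's gap moves by 1.1 kcal/mol, beyond the allowance of 0.9 kcal/mol; the pair's order, called at B3LYP/def2-SVP, comes too close to call at B3LYP-D3(BJ)/def2-SVP.

How often such an estimate holds was counted on some computed cases of the class; for further cases it may hold less often.

Each member's transition state is the exo one; the endo paths are not compared here.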